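What the forecaster could see were two drawn molecules, the list of bonds that change, and the method that was going to be applied. What it could not see was any number from the calculation: no length, no energy, no bond order.

The drawings come first. The whole step is `C[C:1]1=[CH:5][CH:2]=[CH:9]C1.COC(=O)[CH:7]=[CH2:6]>>COC(=O)[C@H:7]1[C@@:1]2(C)C[C@H:9]([CH:2]=[CH:5]2)[CH2:6]1`. To fix the names, partner A is `C[C:1]1=[CH:5][CH:2]=[CH:9]C1`, which bears C1, C2, C5 and C9, and partner B is `[CH2:6]=[CH:7]C(=O)OC`, which bears C6 and C7. Partner A is a five-membered carbon ring with a methyl group on C1. Its four labelled carbons run in a chain, from C1 through C5 and C2 to C9. Partner B has a methylene end, C6, and next to it C7, which bears the methyl ester group. C1-C7 forms and C9-C6 forms, and a bicyclic product results, `COC(=O)[C@@H:7]1[CH2:6][C@H:9]2[CH:2]=[CH:5][C@:1]1(C)C2`. In the drawings C1-C5 drops to a single bond, C2-C9 drops to a single bond, C7-C6 drops to a single bond, and C5-C2 rises to a double bond. At the saddle point the reacting atoms form a ring of six, in the exo arrangement, with the ester carbonyl group s-cis to the reacting C7-C6 double bond.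

Now the forecast. The forecaster reasoned that the ester group pulls electron density out of the double bond of partner B. It reasoned that the ring diene is the richer partner, so the two new bonds should form to quite different extents. The forecaster judged C6 to be the more electrophilic carbon of the acrylate, and it expected the bond to that hydrogen-bearing end to be the more advanced one. The forecaster thought that C7 would lag, since it carries the ester and has to approach the carbon that carries the methyl group. It therefore expected C1-C7 to be markedly longer than C9-C6 at the saddle point. The forecaster argued that the methyl group should feed a little density into the diene and push the geometry further toward unequal bonds. Overall it expected a transition state that comes early on the path. For the barrier, the forecaster assumed an electronic part of no great size, and it expected a large cost for bringing two molecules together on top of that. The methyl group at the forming bond was thought to add a little to the climb.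

Then the calculation, beginning with the geometry. On the side of the methyl-bearing carbon, the optimised saddle point has C1-C7 at 2.47 Å at the transition state. On that distance, the forecast of 2.58 Å for C1-C7 was 0.11 Å too long, which counts as a hit. At the methylene end the same structure shows C9-C6 at 2.06 Å. The forecast of 2.12 Å for C9-C6 was 0.06 Å too long, which counts as a hit. For reference, the finished bonds of the product stand with C1-C7 at 1.60 Å at the product end of the path and C9-C6 at 1.56 Å.

How far have the two bonds come at that point? A word on terms is needed here: by bond order is meant the Wiberg bond order in the IAO basis, by charge the IAO charge, at B3LYP-D3(BJ)/def2-SVP. In these terms C1-C7 has made 27% of its change in bond order at the transition state, and C9-C6 has made 47% of its change in bond order. Averaged over the pair, the two forming bonds have made 37% of their change in bond order on average. As to where the saddle point lies on the path, the blind forecast that the transition state would be early holds: the transition state is early.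

The question that a chemist planning this reaction asks is how high the climb is. The convention for the energies is this: the level is B3LYP-D3(BJ)/def2-TZVP//B3LYP-D3(BJ)/def2-SVP in the gas phase and the energies are given in free energy (harmonic, 1 atm), unless something else is named; a barrier is counted from the separated molecules. Looking at the electronic part alone, the 16.0 kcal/mol of electronic energy to distort partner A, the 10.0 kcal/mol of electronic energy to distort partner B and the electronic interaction energy of -20.7 kcal/mol between them add up to the barrier of 5.3 kcal/mol in electronic energy above the separated molecules at B3LYP-D3(BJ)/def2-SVP in the gas phase. With the thermal terms included the calculation arrives at a 25.4 kcal/mol barrier in free energy (harmonic, 1 atm) above the separated molecules at B3LYP-D3(BJ)/def2-TZVP//B3LYP-D3(BJ)/def2-SVP in the gas phase. Regarding this number, the blind forecast of 23.0 kcal/mol for the barrier in free energy (harmonic, 1 atm) above the separated molecules at B3LYP-D3(BJ)/def2-TZVP//B3LYP-D3(BJ)/def2-SVP in the gas phase was 2.4 kcal/mol too low.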